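`C[C:3]1=[C:5](c2ccncc2)[CH2:4][C:9](=[O:2])[CH2:7]1>>C[C:3]([C:5](c1ccncc1)=[CH2:4])=[CH2:7].[C-:9]#[O+:2]`

`C[C:3]1=[C:5](c2ncco2)[CH2:4][C:9](=[O:2])[CH2:7]1>>C[C:3]([C:5](c1ncco1)=[CH2:4])=[CH2:7].[C-:9]#[O+:2]`

The two reactions drawn here belong to one class: read from left to right, each is a cheletropic loss of carbon monoxide from a cyclic ketone to a diene.

The 4-pyridyl member and the oxazol-2-yl member share one skeleton: a five-membered carbocyclic ketone with one ring double bond and a methyl group on that double bond. In both, the carbonyl carbon C9 bears O2 and is flanked by the methylene carbons C4 and C7; C4 is bonded to C5, C7 is bonded to C3, and C3 and C5 are joined by the ring double bond, with the methyl group on C3. C4-C9 breaks and C7-C9 breaks, and the ring opens. C9 departs with O2 as carbon monoxide, and C9-O2 rises to a triple bond. In the carbon chain left behind, C4-C5 rises to a double bond, C3-C7 rises to a double bond, and C5-C3 drops to a single bond. The products are carbon monoxide and an open-chain diene with methylene ends at C4 and C7. The one group that differs stands on C5: a 4-pyridyl ring in the 4-pyridyl member, an oxazol-2-yl ring in the oxazol-2-yl member. C5 belongs to neither breaking bond; it is directly bonded to C4, an end of one of them. The group stays on C5 in the product diene.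

Every barrier below is an electronic energy in the gas phase; the energies at both levels rest on the geometries optimised at B3LYP-D3(BJ)/def2-SVP; two barriers that lie 1.0 kcal/mol or less apart count as too close to call; a barrier means, for both members, the height above the reactant at its lowest located minimum. At M06-2X/def2-TZVP one finds a barrier of 55.4 kcal/mol for the 4-pyridyl member and of 56.0 kcal/mol for the oxazol-2-yl member: the two lie 0.6 kcal/mol apart, too close to call. At ωB97M-V/def2-TZVP the barrier is 57.4 kcal/mol for the 4-pyridyl member and 58.6 kcal/mol for the oxazol-2-yl member, a gap of 1.2 kcal/mol with the 4-pyridyl member as the lower. Between M06-2X/def2-TZVP and ωB97M-V/def2-TZVP the two barriers move by +2.0 kcal/mol (the 4-pyridyl member) and +2.6 kcal/mol (the oxazol-2-yl member); the oxazol-2-yl member's barrier less the 4-pyridyl member's makes a gap of +0.6 kcal/mol before the change and of +1.2 kcal/mol after, a move of 0.6 kcal/mol. Among 320 counted pairs that 264 reactions of the class form, the same change of level moves a barrier by 2.4 kcal/mol in the median and a pair's gap by 0.2 kcal/mol, sizes without sign; eight of ten gaps move by 0.4 kcal/mol or less; where the gap is called at M06-2X/def2-TZVP, in 144 pairs, the order holds at ωB97M-V/def2-TZVP in 123, turns in none and is too close to call in 21; the count holds this pair too. With a further pair of the class in view, the estimate of the gap at ωB97M-V/def2-TZVP is the gap at M06-2X/def2-TZVP, to within 0.4 kcal/mol in eight cases of ten; against a gap's 0.2 kcal/mol, a barrier's own median move is 2.4 kcal/mol: twice as much or more; the 0.4 kcal/mol comes from the spread of the gaps' moves and holds nothing of the error of either level. This pair's own move of the gap, 0.6 kcal/mol, lies beyond the 0.4 kcal/mol of eight in ten; too close to call at M06-2X/def2-TZVP, the pair's order is called at ωB97M-V/def2-TZVP: the 4-pyridyl member has the lower barrier.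

How often such an estimate holds was counted on some computed cases of the class; for further cases it may hold less often.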